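Notes on one substrate with two oxygen partners. The 4-fluorophenoxide member as drawn: `N(/N=C/c1nnn(Cc2cc(cn[c:8]2[Cl:6])-c2ccc(C)cc2)c1)C(c1ccc(cc1)C(F)(F)F)=O.[c:9]1(ccc(F)cc1)[O-:2]>>c1(ccc(C(=O)N/N=C/c2nnn(c2)Cc2cc(cn[c:8]2[O:2][c:9]2ccc(F)cc2)-c2ccc(C)cc2)cc1)C(F)(F)F.[Cl-:6]`. The isopropoxide member as drawn: `c1c([c:8](ncc1-c1ccc(C)cc1)[Cl:6])Cn1cc(/C=N/NC(c2ccc(C(F)(F)F)cc2)=O)nn1.C([O-:2])(C)C>>FC(c1ccc(C(N/N=C/c2nnn(c2)Cc2[c:8](ncc(c2)-c2ccc(cc2)C)[O:2]C(C)C)=O)cc1)(F)F.[Cl-:6]`. Each step is an attack by an anion at a halogen-bearing aromatic carbon.

On the substrate, C8 is a carbon of the pyridine ring. It carries Cl6 and is bonded to the ring nitrogen. The ring carbon on its other side carries a methylene group linked to a triazole. All of that is common to both members. The change is on the partner. O2 carries the negative charge in both, but in the 4-fluorophenoxide it is bonded to C9 of a fluorinated benzene ring, and in the isopropoxide it is bonded to the central carbon of an isopropyl group. In both members C8-O2 forms and C8-Cl6 breaks, with chloride as the second product.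

From the structures one would expect the 4-fluorophenoxide oxygen to be a weak nucleophile with its charge spread into the ring. The forecaster reasoned that this oxygen would have to give up that delocalisation to bond to C8. The isopropoxide should keep its charge on one oxygen and should form the new bond much more readily. The forecaster also expected the isopropoxide to bind the polarised hydrogens of the substrate more strongly, and it reasoned that this would offset part of the advantage. It concluded that the isopropoxide member would have the lower barrier, and it put a number on the gap.

Barriers count from the complex of both partners, in gas-phase electronic energy, unless noted. OrbMol v2 (a neural network potential) gave both energies and geometries. On the ordering of the two members, the blind forecast that the isopropoxide member would have the lower barrier holds: the barrier for the 4-fluorophenoxide member, 16.1 kcal/mol, is higher than that for the isopropoxide member, 6.6 kcal/mol. The blind forecast of 8.0 kcal/mol for the gap by which the isopropoxide member would lie below the other, was 1.5 kcal/mol too small. Across the swap on O2, the barrier of the 4-fluorophenoxide member lies 9.5 kcal/mol above that of the isopropoxide member. The barrier rests on one starting conformer.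

Now the two transition states, beginning with the bond that the partner brings: C8-O2. C8-O2 at the transition state of the 4-fluorophenoxide member, 1.81 Å, is shorter than that bond at the transition state of the isopropoxide member, 2.07 Å. Next comes the carbon-chlorine side, C8-Cl6, at the same two saddle points. C8-Cl6 at the transition state of the isopropoxide member, 1.78 Å, and that bond at the transition state of the 4-fluorophenoxide member, 1.81 Å, are about the same. For the whole step, the reaction energy from the first minimum to the last, where the products remain together as one complex for the isopropoxide member, -47.8 kcal/mol, is lower than that for the 4-fluorophenoxide member, -20.5 kcal/mol. The potential imitates ωB97M-V with def2-TZVPD. To match DFT on like steps, the energy of the saddle point was lowered by three tenths of a kcal/mol.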